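The step as drawn: `C(n1nnc(c1)CNC(=O)c1nc2n(ccc[n:8]2)c1)c1c(F)cccc1.[CH2:6]([Br:9])C=C>>n1(nnc(c1)CNC(=O)c1nc2n(ccc[n+:8]2[CH2:6]C=C)c1)Cc1ccccc1F.[Br-:9]`

The substrate holds a six-membered ring fused to a five-membered ring, and an amide group stands on the five-membered ring. The amide nitrogen carries a methylene-linked triazole, which bears a fluorobenzyl group. N8 lies in the ring that lacks the amide group. One neighbour of N8 is a ring carbon bearing hydrogen; the other is the fusion carbon, which is also bonded to two other ring nitrogens. In the allyl bromide, C6 is a methylene carbon between a vinyl group and Br9.

Which bonds have to change? N8-C6 forms and C6-Br9 breaks. The product has a formal positive charge on N8, beside a bromide ion. The step is a displacement of halide from an alkyl halide by the ring nitrogen of a pyridine-type heteroarene.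

How close are N8 and C6 in the transition structure, and how far is Br9 from C6 there? In the reactant, the carbon-bromine bond shows C6-Br9 measuring 1.96 Å at the reactant end of the path. The computed saddle point has lengths of 1.93 Å for N8-C6 and 2.62 Å for C6-Br9 at the saddle. In the product, the new bond shows N8-C6 of length 1.49 Å at the path's product end.

How far has each bond changed at the transition state? Here charges and Wiberg bond orders are those of GFN2-xTB. The two bonds stand at an N8-C6 bond order of 0.38 in the transition state and a C6-Br9 bond order of 0.39.

In which direction does charge move between the partners? The substrate has given up charge at the transition state, and the allyl bromide has taken up charge at the transition state.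

How high is the climb? For this question, gas-phase free energy (low modes treated after Grimme, at 298 K and 1 atm) is meant, measured from the partners' complex, save where noted. Both geometries and energies come from OrbMol v2 (a neural network potential). The calculation arrives at a barrier that comes to 35.4 kcal/mol. The barrier belongs to one initial conformer. The potential aims to copy ωB97M-V with def2-TZVPD.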